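In `Clc1ccc([N:3]=[N+:9]=[N-:2])cc1.C[C:5](C)=[CH2:4]>>C[C:5]1(C)[N:3](c2ccc(Cl)cc2)[N:9]=[N:2][CH2:4]1` the bonds to be made are N3-C5 and N2-C4. As drawn, from left to right, this step is a 1,3-dipolar cycloaddition of an azide to an alkene. No bond is drawn as broken outright, and neither molecule loses an atom. On the left stands the azide `[N-:2]=[N+:9]=[N:3]c1ccc(Cl)cc1`, a benzene ring with a chlorine atom para to the azide group. Its nitrogen chain runs from N3, attached to the ring, through N9 to the terminal N2. As drawn, N9 carries a formal positive charge and N2 a formal negative charge. Beside it stands the alkene `[CH2:4]=[C:5](C)C`, whose double bond links C4, a methylene end, to C5, which bears two methyl groups. On the right stands the triazoline `C[C:5]1(C)[CH2:4][N:2]=[N:9][N:3]1c1ccc(Cl)cc1`, a neutral ring of five atoms in the sequence N3, N9, N2, C4, C5. N3-N9 drops to a single bond, and C5-C4 drops to a single bond. Each new bond joins a nitrogen to a carbon: N3, which keeps the chlorophenyl group, is bonded to the carbon with the two methyl groups, and the terminal N2 is bonded to the methylene end. Electronic energies in the gas phase are used throughout; one set of geometries, optimised at B3LYP-D3(BJ)/def2-SVP, serves both levels; by reaction energy is meant the difference between the separate, relaxed molecules of the two sides. This step's reaction energy reads -25.5 kcal/mol at B3LYP-D3(BJ)/def2-SVP and -18.9 kcal/mol at B3LYP-D3(BJ)/def2-TZVP; that is a shift of +6.6 kcal/mol. Among the 636 steps counted for this class, the same change of level shifts the reaction energy by +6.8 kcal/mol in the median, by +6.1 kcal/mol to +8.1 kcal/mol in eight of ten; this step is among those counted and lies inside that span. On a further step of the class, its reaction energy at B3LYP-D3(BJ)/def2-SVP plus 6.8 kcal/mol stands for the one at B3LYP-D3(BJ)/def2-TZVP, allowing 1.3 kcal/mol (how far that span reaches from its median); the margin is on the shift between the two levels alone, not on how accurate either level is. This step by the rule: -25.5 kcal/mol plus 6.8 kcal/mol comes to -18.7 kcal/mol, against -18.9 kcal/mol at B3LYP-D3(BJ)/def2-TZVP, 0.2 kcal/mol away, inside the margin.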